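Question: what does each of the two orientations of addition of `C=C/[CH:5]=[N+:1](/C)[CH2-:7]` across `C[C:3]#[C:6]C(F)(F)F` form, and what barrier does each path have?

Answer: In the ylide, N1 carries a methyl group and a formal positive charge, and it stands between the two carbon ends. C5 carries a vinyl group and one hydrogen, while C7 is a bare methylene end with a formal negative charge. In the alkyne, C3 carries a methyl group and C6 carries a trifluoromethyl group. The two ends of the ylide can meet the two alkyne carbons in two ways.

Path 2 is drawn as `C=C/[CH:5]=[N+:1](/C)[CH2-:7].C[C:3]#[C:6]C(F)(F)F>>C=C[C@H:5]1[N:1](C)[CH2:7][C:3](C)=[C:6]1C(F)(F)F`. Here C5-C6 forms and C7-C3 forms, and the carbon with the vinyl group ends up bonded to the carbon with the trifluoromethyl group. Path 1 is drawn as `C=C/[CH:5]=[N+:1](/C)[CH2-:7].C[C:3]#[C:6]C(F)(F)F>>C=C[C@@H:5]1[N:1](C)[CH2:7][C:6](C(F)(F)F)=[C:3]1C`. Here C5-C3 forms and C7-C6 forms, and the carbon with the vinyl group ends up bonded to the carbon with the methyl group. The products are `C=C[C@@H:5]1[C:6](C(F)(F)F)=[C:3](C)[CH2:7][N:1]1C` and `C=C[C@H:5]1[C:3](C)=[C:6](C(F)(F)F)[CH2:7][N:1]1C`. Each has a five-membered ring of N1, C5, C7, C3 and C6, with a double bond between C3 and C6.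

The forecaster reasoned that the decisive interaction would be that of the filled orbital of the ylide with the empty orbital of the alkyne. It thought that the vinyl group would spread charge away from C5 and that C7 would be the more nucleophilic end. The forecaster argued that the trifluoromethyl group would pull the empty orbital toward C3. It reasoned that C7 bonding to C3 would pair the two large ends. The forecaster judged that having the methyl group next to C5 would help path 1 less than this pairing would help path 2. The forecaster assumed that one trifluoromethyl group against a methyl group would polarise the alkyne only in part. The forecaster expected that path 2 would have the lower barrier, and it guessed a definite gap between the two paths.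

The setting, unless another is named: electronic energy, ωB97M-V/def2-TZVP//B3LYP-D3(BJ)/def2-SVP, the gas phase; a barrier is measured from the separated molecules. On the order of the two barriers, the blind forecast that path 2 would have the lower barrier does not hold: the barrier in electronic energy above the separated molecules at ωB97M-V/def2-TZVP//B3LYP-D3(BJ)/def2-SVP in the gas phase on path 2, -1.5 kcal/mol, is higher than that on path 1, -4.1 kcal/mol. The blind forecast of 1.5 kcal/mol for the gap by which path 2 would lie below the other, both barriers taken in electronic energy above the separated molecules at ωB97M-V/def2-TZVP//B3LYP-D3(BJ)/def2-SVP in the gas phase, came out 4.1 kcal/mol too large.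

Each path can now be followed to its transition state. The bond orders are of Wiberg's kind, in the IAO basis, at B3LYP-D3(BJ)/def2-SVP. At the transition state of path 2 the reacting atoms form a ring of five atoms. For the two new bonds of this path, C5-C6 has made 14% of its change in bond order at the transition state of path 2, and C7-C3 has made 20% of its change in bond order. Path 1 has C5-C3 and C7-C6 as its new bonds: C5-C3 has made 13% of its change in bond order at the transition state of path 1, and C7-C6 has made 20% of its change in bond order. Setting the two paths side by side, the two paths are about the same in the mean share of their change in bond order that the two forming bonds have made and the synchronicity, all at the transition state. As for the position of the saddle points along the path, the transition state is early in both paths.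

The verdict on the two paths comes from their barriers: path 1 is favoured over path 2, of the paths computed, and the barrier in electronic energy above the separated molecules at ωB97M-V/def2-TZVP//B3LYP-D3(BJ)/def2-SVP in the gas phase of path 1 lies 2.6 kcal/mol below that of path 2.

Now the two ring products. For these, the reaction energy in electronic energy between the separate, relaxed molecules of the two sides at ωB97M-V/def2-TZVP//B3LYP-D3(BJ)/def2-SVP in the gas phase on path 2, -86.1 kcal/mol, and that on path 1, -86.6 kcal/mol, are about the same.

Finally, for the same two saddle points, the barrier in electronic energy above the separated molecules at B3LYP-D3(BJ)/def2-SVP in the gas phase on path 1, -7.0 kcal/mol, is lower than that on path 2, -4.1 kcal/mol.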